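`C/[C:2](=[CH:1]/[CH:5]=[N:7]/CC#N)[O:8][SiH:3](C)C`

Both reactants carry a dimethylsilyl group on O8, and O8 sits on C2, which is joined through C1 and C5 to the imine nitrogen N7. The one difference lies on N7, which carries a cyanomethyl group in `C/[C:2](=[CH:1]/[CH:5]=[N:7]/CC#N)[O:8][SiH:3](C)C` and an ethyl group in `CC/[N:7]=[CH:5]/[CH:1]=[C:2](/C)[O:8][SiH:3](C)C`. In each reaction silicon moves from oxygen to nitrogen: the N7-Si3 bond forms and the O8-Si3 bond breaks. Both products are drawn with Si3 on N7 and a carbonyl at C2-O8, with C5-C1 as the new double bond of the chain, while C1-C2 and C5-N7 drop to single bonds. The varied group is therefore attached directly to the atom that receives silicon.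

The forecaster reasoned that an ethyl group would leave the lone pair on N7 available for attack on silicon. It argued that the cyano group would pull density from that lone pair and would make N7 a weaker nucleophile toward silicon. The forecaster expected the ethyl member to have the lower barrier, by a gap that would stem from an inductive effect passed through one methylene unit.

Barriers are counted from the reactant at its lowest located minimum; unless something else is named they are given in electronic energy, in the gas phase, at ωB97M-V/def2-TZVP//B3LYP-D3(BJ)/def2-SVP. On the order of the two members, the blind forecast that the ethyl member would have the lower barrier holds: the barrier in electronic energy above the reactant at its lowest located minimum at ωB97M-V/def2-TZVP//B3LYP-D3(BJ)/def2-SVP in the gas phase for the cyanomethyl member, 4.2 kcal/mol, is higher than that for the ethyl member, 2.5 kcal/mol. The blind forecast of 2.5 kcal/mol for the gap by which the ethyl member would lie below the other, both barriers taken in electronic energy above the reactant at its lowest located minimum at ωB97M-V/def2-TZVP//B3LYP-D3(BJ)/def2-SVP in the gas phase, came out 0.8 kcal/mol too large, which counts as a hit. In the calculation, the barrier in electronic energy above the reactant at its lowest located minimum at ωB97M-V/def2-TZVP//B3LYP-D3(BJ)/def2-SVP in the gas phase of the cyanomethyl member lies 1.7 kcal/mol above that of the ethyl member.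

What do the two transition states look like? The bond orders are of Wiberg's kind, in the IAO basis and the charges are IAO charges, at B3LYP-D3(BJ)/def2-SVP. The bond to ask about next is N7-Si3, on the atom that bears the varied group, and then O8-Si3, the bond that silicon leaves, along with the charges on the three atoms involved. For these quantities, the two members are about the same in the N7-Si3 distance, the O8-Si3 distance, the charge on N7, the charge on O8 and the charge on Si3, all at the transition state. Within the cyanomethyl member, at the transition state of the cyanomethyl member, N7-Si3 is further along than O8-Si3. The ethyl member has its own computed answer: at the transition state of the ethyl member, N7-Si3 is further along than O8-Si3. As for the position along the path, the transition state is central in both members.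

The step ends at the silylated nitrogen and the carbonyl, and for the two ends of the reaction, the reaction energy in electronic energy between the separate, relaxed molecules of the two sides at ωB97M-V/def2-TZVP//B3LYP-D3(BJ)/def2-SVP in the gas phase for the ethyl member, -1.4 kcal/mol, is lower than that for the cyanomethyl member, 0.5 kcal/mol. For the barriers reckoned with the method of the geometries themselves, the barrier in electronic energy above the reactant at its lowest located minimum at B3LYP-D3(BJ)/def2-SVP in the gas phase for the cyanomethyl member, 3.6 kcal/mol, is higher than that for the ethyl member, 2.4 kcal/mol.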